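Look at the labels in `CCC/[C:3](C)=[S+:8]/[O-:7].C[C:1]#[C:9]C(F)F>>CCC[C@@:3]1(C)[S:8][O:7][C:9](C(F)F)=[C:1]1C`: which bonds between C3, C1, O7 and C9 have to be made, and which have to give way? As drawn, from left to right, this step is a 1,3-dipolar cycloaddition of a sulfine (a thiocarbonyl oxide) to an alkyne. This sulfine has two forms, and this step starts from the one with the larger group on carbon across from the oxygen; its barrier and reaction energy count from that form alone. Take the partners in turn. The sulfine `CCC/[C:3](C)=[S+:8]/[O-:7]` has C3 doubly bonded to S8, and S8 carries the formal positive charge and a single bond to O7, which carries the formal negative charge. C3 bears a methyl group and a propyl group. The alkyne `C[C:1]#[C:9]C(F)F` has its triple bond between C1 and C9, with a methyl group on C1 and a difluoromethyl group on C9. What do you have to make? Two bonds form: C3-C1 joins the sulfine carbon to the methyl-bearing alkyne carbon, and O7-C9 joins the oxygen to the carbon with the difluoromethyl group. And what gives way? C3-S8 drops to a single bond, and C1-C9 drops to a double bond. What is new in the product `CCC[C@@:3]1(C)[S:8][O:7][C:9](C(F)F)=[C:1]1C`? It is a neutral five-membered ring, and C3 is now a stereocentre bearing its methyl and propyl groups, S8 and C1. Electronic energies in the gas phase, barriers from the complex of the two partners; both levels on geometries from B3LYP-D3(BJ)/def2-SVP. +4.6 kcal/mol: by so much this step's barrier moves from B3LYP-D3(BJ)/def2-SVP, 23.2 kcal/mol, to B3LYP-D3(BJ)/def2-TZVP, 27.8 kcal/mol. That move has a median of +4.8 kcal/mol in its class (50 steps computed alike) and runs from +3.8 kcal/mol to +5.7 kcal/mol in eight of ten: this step lies inside that span. For a next step computed alike expect the barrier at B3LYP-D3(BJ)/def2-TZVP within 1.0 kcal/mol of its barrier at B3LYP-D3(BJ)/def2-SVP plus the class's median: of the steps counted, eight of ten or more bear that out. Left as it stands, this step's 23.2 kcal/mol at B3LYP-D3(BJ)/def2-SVP lies 4.6 kcal/mol from its barrier at B3LYP-D3(BJ)/def2-TZVP; the sum with the median, 28.0 kcal/mol, is 0.2 kcal/mol off, within the allowance. The 50 steps counted include this step.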